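How high is the barrier for this cobalt step? I want to read the drawing with you before we reach any energy. Here is the step, starting from a cobalt hydride carbonyl complex that holds an alkene side-on: `[CoH:1]<-1(<-[C-:5]#[O+])(<-[C-]#[O+])(<-[CH2:4]=[CH:3]1[C@]1([C@H](C(COC(=O)c2cnccc2)=C)C[C@H](C(=C)C)CC1)C)<-[C-]#[O+]>>[Co:1](<-[C-]#[O+])([C@H:3]([C@@]1(CC[C@@H](C(=C)C)C[C@H]1C(COC(=O)c1cccnc1)=C)C)[CH3:4])(<-[C-:5]#[O+])<-[C-]#[O+]`

The step is a hydride shift from cobalt to the end carbon of a bound alkene. Let us begin with the metal. In the starting complex Co1 carries three carbon monoxide ligands. C5 is the labelled carbon of one carbonyl, H1 is bonded directly to Co1, and the alkene C3-C4 is held through both of its carbons.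

C4 is the end carbon of that alkene, and C3 carries the rest of the molecule. That rest is a six-membered ring whose carbon bonded to C3 also bears a methyl group. Elsewhere the ring carries an isopropenyl group and a side chain ending in a nicotinate ester.

In the end drawing, C3 is an alkyl carbon on Co1 and C4 has become a methyl group. The ring and its groups come through the step untouched, which leaves us to watch only Co1, H1, C3 and C4. C4-H1 forms, and Co1-H1 and Co1-C4 pass into an agostic contact. Behind the structures and energies stands OrbMol v2 (a neural network potential); OrbMol v2 aims to copy ωB97M-V/def2-TZVPD, and a small network taught at that level on like steps corrected both geometries and energies.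

Several matters stay open in the drawing. Does anything still hold H1 once it reaches C4? It is not drawn, but at the end H1 and C4 are still held by Co1, an agostic contact. How does the alkene stand against the bond it must attack? The alkene starts turned across the bond from Co1 to H1 and must line up on the way. Does any carbonyl change its place around the metal? On Co1, C5 starts opposite H1, and at the end it stands beside H1. How many ligand arrangements went into the calculation? One arrangement of the ligands was computed. Which spin state was used? All three points were computed with paired spins, as a singlet. What about the isopropenyl group and the ester? No other reactive group of the molecule was tested.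

Now for the shape at the three points, starting with the bonds around the moving hydrogen. Co1-H1 passes from 1.46 Å at the outset to 1.49 Å at the top and to 1.74 Å at the finish. Co1-C4 passes from 2.07 Å through 2.12 Å at the top to 2.20 Å. At the top C4-H1 is 1.66 Å, at the finish 1.16 Å. Next come the alkene carbons. C3-C4 is 1.39 Å at the outset, 1.40 Å at the top and 1.50 Å at the finish, and Co1-C3 passes from 2.12 Å at the top to 1.98 Å at the finish. Two angles complete the picture of the saddle point. The angle C3-Co1-H1 measures 89° at the top, and the angle Co1-H1-C4 measures 84° at the top.

That brings me back to your question. Gas-phase electronic energy is meant, counted from the starting form. The step takes a climb of 8.2 kcal/mol to the saddle point. The barrier belongs to a single initial conformer. Counted from the start, the final form is 1.3 kcal/mol higher. From there, the alkyl form faces a return barrier of 6.9 kcal/mol. One caveat goes with these figures: electronic energies include no zero-point energy, and a hydrogen moves in this step.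

The calculation did not choose which carbon ends on cobalt; the drawing set it.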